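`C[C:1](C)=[N+:2]=[N-:3].COC(=O)C[C:7]#[CH:5]>>COC(=O)C[C:7]1=[CH:5][N:3]=[N:2][C:1]1(C)C`

`C[C:1](C)=[N+:2]=[N-:3].c1coc([C:7]#[CH:5])n1>>C[C:1]1(C)[N:2]=[N:3][CH:5]=[C:7]1c1ncco1`

One class holds both reactions shown: taken from left to right as drawn, either one is a 1,3-dipolar cycloaddition of a diazo compound to an alkyne.

One change separates the two structures: the group on C7, a (methoxycarbonyl)methyl group in the (methoxycarbonyl)methyl member and an oxazol-2-yl group in the oxazol-2-yl member. On the left-hand side of each stand two molecules: the same diazo compound, with C1 carrying two methyl groups and bonded to N2, which is bonded to N3, and a terminal alkyne, C7 triply bonded to C5, with a hydrogen on C5. On the right-hand side stands one molecule with a ring of five atoms: C1, N2, N3, C5, C7. Two bonds form in both members: C1-C7 and N3-C5. C1-N2 drops to a single bond. C7-C5, triple on the left-hand side, is double on the right-hand side. The formal charges on N2 and N3 are gone. The changed group sits directly on C7, an atom whose bonds change, on both sides: on an alkyne carbon on the left, on a ring carbon bonded to C1 and C5 on the right. In the (methoxycarbonyl)methyl member a methylene carbon is the atom attached to C7, and the ester group is bonded to that methylene. In the oxazol-2-yl member the attached atom is the oxazole ring carbon between its oxygen and its nitrogen.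

The reaction energies compared are electronic ones, from the single level B3LYP-D3(BJ)/def2-SVP; lower means more negative or less positive, and a lower member is named only where the two differ by more than 1.0 kcal/mol; a reaction energy is, for both members, the difference between the separate, relaxed molecules of the two sides, left-hand side subtracted from right-hand side; structures are not part of the comparison: reactants and products are the gas-phase ones in both media.

The (methoxycarbonyl)methyl member's reaction energy in the gas phase amounts to -58.5 kcal/mol, the oxazol-2-yl member's to -63.5 kcal/mol, so that the oxazol-2-yl member lies 5.0 kcal/mol lower.

For the reaction energy in a conductor-like polarizable continuum model of toluene the calculation returns -58.5 kcal/mol for the (methoxycarbonyl)methyl member and -63.3 kcal/mol for the oxazol-2-yl member; the difference comes to 4.8 kcal/mol, and the lower value belongs to the oxazol-2-yl member.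

Subtracting the (methoxycarbonyl)methyl member's reaction energy from the oxazol-2-yl member's gives the energy of a formal exchange: the oxazol-2-yl member's reaction forwards, the (methoxycarbonyl)methyl member's backwards.

The shifts from the gas phase to the conductor-like model of toluene are 0.0 kcal/mol (the (methoxycarbonyl)methyl member) and +0.2 kcal/mol (the oxazol-2-yl member); the difference between the two changes by 0.2 kcal/mol, from -5.0 kcal/mol to -4.8 kcal/mol.

From 315 reactions of this class 329 pairs were formed and counted: the median sizes are 0.5 kcal/mol for the shift of a reaction energy and 0.3 kcal/mol for the change of a difference; in eight pairs out of ten the change stays at 0.8 kcal/mol or less; a lower member is named in the gas phase in 261 pairs; in the conductor-like model of toluene that member stays lower in 241, gives way in none, and the call is too close in 20; this pair was itself counted.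

For one more pair from the class, the difference in the gas phase serves as the estimate in the conductor-like model of toluene, to within 0.8 kcal/mol eight times out of ten; the lower member stays the lower in 241 of 261 pairs that can be ranked; the 0.3 kcal/mol of a difference compares with 0.5 kcal/mol for a reaction energy on its own: larger, though not double; whether the continuum model is right in itself, these counts do not say.

This pair: a change of 0.2 kcal/mol in the difference, within the 0.8 kcal/mol that covers eight pairs in ten; the ranking is the same both times: the oxazol-2-yl member lies lower in the gas phase and in the conductor-like model of toluene.

How often such an estimate holds was counted on some computed cases of the class; for further cases it may hold less often.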